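Take the reaction as drawn and look at which groups sit on the reacting atoms: `C[C:9](C)=[O+:3][O-:7].C1CC(CC[SH:1])C1>>C[C:9](C)([O:3][OH:7])[S:1]CCC1CCC1`. The step drawn here, read from left to right, is an addition of the S-H bond of a single thiol molecule across a carbonyl oxide, computed in the gas phase.

What do you see on the left? One molecule is a chain of three atoms, C9, O3 and O7. C9 carries two methyl groups and a double bond to O3. O3 bears the formal positive charge, and O7, at the end of the chain, bears the formal negative charge. The other molecule is the thiol. Its S1 bears H1 and a two-carbon chain. That chain ends on a four-membered carbon ring. And on the right? You find one neutral molecule, with no formal charges. Which bonds are new there? C9-S1 is a new bond, joining the sulfur to the carbon with the two methyl groups. O7-H1 is a new bond as well. Which bond is gone? S1-H1 breaks, and H1 passes from S1 to O7. C9-O3 drops to a single bond. What does C9 hold now? It has four single bonds, to the two methyl groups, O3 and S1.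

By reaction energy is meant the difference between the separate, relaxed molecules of the two sides; the geometries come from B3LYP-D3(BJ)/def2-SVP and stay the same at both levels; the energies are electronic, in the gas phase. This step's reaction energy is -34.3 kcal/mol at B3LYP/def2-SVP and -42.4 kcal/mol at B3LYP-D3(BJ)/def2-SVP, a shift of -8.1 kcal/mol. Within the class, over 92 counted steps, shifts run from -9.9 kcal/mol to -7.4 kcal/mol in eight cases of ten, with a median of -8.5 kcal/mol; among those counted, this step lies inside that span. On a further step of the class, the reaction energy at B3LYP-D3(BJ)/def2-SVP is estimated as the one at B3LYP/def2-SVP less 8.5 kcal/mol, usually to within 1.4 kcal/mol, that span's farthest reach from its median; such a margin covers the move from one level to the other and says nothing of the error left at the second. Worked on this step, -34.3 kcal/mol less 8.5 kcal/mol makes -42.8 kcal/mol; the calculation at B3LYP-D3(BJ)/def2-SVP has -42.4 kcal/mol; the two values lie 0.4 kcal/mol apart, inside the margin; taken over unchanged, the value at B3LYP/def2-SVP would lie 8.1 kcal/mol from the one at B3LYP-D3(BJ)/def2-SVP.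

How often such an estimate holds was counted on some computed cases of the class; for further cases it may hold less often.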